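Let us start with what sits on the reacting atoms. In the ylide `C/[N+:8]([CH2-:6])=[CH:2]/C#N` the nitrogen N8 carries a methyl group and a formal positive charge. C6 is a bare methylene end with the formal negative charge, and C2 bears the cyano group. In the alkene `FC(F)(F)C(F)(F)[CH:9]=[CH2:3]` C3 is the unsubstituted end, while C9 carries the pentafluoroethyl group. On the way to `C[N:8]1[CH2:6][C@H:9](C(F)(F)C(F)(F)F)[CH2:3][C@H:2]1C#N` the bonds C2-C3 and C6-C9 form. The product as drawn is a five-membered ring with one nitrogen in it.

Before any number goes on the board, we retell a forecast made from the structures alone. The forecaster reasoned that new sigma bonds would replace the alkene pi bond and the delocalised ylide. It expected the new ring to cost almost nothing, so the reaction should release a great deal of energy. For the barrier, the forecaster thought that a single cyano group would leave the ylide reactive. The forecaster judged that the pentafluoroethyl group should help the alkene by induction only, and that a conjugating group would help more. It expected a positive barrier of ordinary height.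

Now we need a convention for our energies: what follows is electronic energy at ωB97M-V/def2-TZVP on geometries from B3LYP-D3(BJ)/def2-SVP in the gas phase wherever nothing else is named, with each barrier counted from the separated molecules. For this endo saddle point we write down a -2.9 kcal/mol barrier in electronic energy above the separated molecules at ωB97M-V/def2-TZVP//B3LYP-D3(BJ)/def2-SVP in the gas phase. On the height of that saddle point, the blind forecast of 11.0 kcal/mol for the barrier in electronic energy above the separated molecules at ωB97M-V/def2-TZVP//B3LYP-D3(BJ)/def2-SVP in the gas phase was 13.9 kcal/mol too high. Across the whole step we write a reaction energy of -66.0 kcal/mol in electronic energy between the separate, relaxed molecules of the two sides at ωB97M-V/def2-TZVP//B3LYP-D3(BJ)/def2-SVP in the gas phase. The blind forecast of -47.0 kcal/mol for the reaction energy in electronic energy between the separate, relaxed molecules of the two sides at ωB97M-V/def2-TZVP//B3LYP-D3(BJ)/def2-SVP in the gas phase was 19.0 kcal/mol too high.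

What do other levels make of the same saddle point? With nothing reoptimised, keeping the structures of the saddle point and of the minima on both sides as B3LYP-D3(BJ)/def2-SVP gave them, the barrier in electronic energy above the separated molecules in the gas phase is -7.0 kcal/mol at B3LYP-D3(BJ)/def2-SVP, -7.2 kcal/mol at M06-2X/6-31G(d), -8.0 kcal/mol at PBE0-D3(BJ)/def2-SVP, -2.8 kcal/mol at ωB97X-D/6-311+G(d,p) and -2.9 kcal/mol at ωB97M-V/def2-TZVP. We go through the shifts one at a time. For the first, set against B3LYP-D3(BJ)/def2-SVP, M06-2X/6-31G(d)//B3LYP-D3(BJ)/def2-SVP moves the barrier, counted from the separated molecules, by 0.2 kcal/mol, which counts as about the same, both in electronic energy in the gas phase. Next, set against B3LYP-D3(BJ)/def2-SVP, PBE0-D3(BJ)/def2-SVP//B3LYP-D3(BJ)/def2-SVP moves the barrier, counted from the separated molecules, by 0.9 kcal/mol, which counts as about the same, both in electronic energy in the gas phase. And then, set against B3LYP-D3(BJ)/def2-SVP, ωB97X-D/6-311+G(d,p)//B3LYP-D3(BJ)/def2-SVP raises the barrier, counted from the separated molecules, by 4.2 kcal/mol, both in electronic energy in the gas phase.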